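`CCC(=O)c1cccc[c:3]1[O:2]/[C:9](C)=[N:6]/C>>CCC(=O)c1cccc[c:3]1[N:6](C)[C:9](C)=[O:2]`

`C/[N:6]=[C:9](\C)[O:2][c:3]1ccccc1C(F)(F)F>>C[N:6]([C:9](C)=[O:2])[c:3]1ccccc1C(F)(F)F`

The two reactions drawn here belong to one class: read from left to right, each is a Chapman rearrangement.

Same in both: a benzene ring whose carbon C3 carries O2, with O2 joined to C9. C9 bears a methyl group and is double-bonded to N6, and N6 has a methyl group of its own. Each starting molecule is therefore an aryl imidate, with the ring attached through oxygen. The propanoyl member and the trifluoromethyl member share the same bond changes. C3-N6 forms and C3-O2 breaks, so the ring carbon C3 trades its oxygen for nitrogen. C9-N6 drops to a single bond, and O2-C9 rises to a double bond.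

The one group that differs stands on the ring carbon next to C3, ortho to O2 in the reactant and ortho to N6 in the product. In the propanoyl member it is a ketone group, attached to the ring through its carbonyl carbon and carrying an ethyl chain. In the trifluoromethyl member it is a carbon bearing three fluorines. Either way, the group sits next to a reacting atom and on no reacting atom itself, and none of its own bonds is among those that change.

Each product is a tertiary amide: N6 bears the ring through C3, its methyl group and C9, and C9 bears its methyl group and O2 as the carbonyl oxygen. The propanoyl member's product keeps the ketone group on the ring, and the trifluoromethyl member's keeps the fluorinated carbon there.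

The geometries come from B3LYP-D3(BJ)/def2-SVP for both levels; two barriers that lie 1.0 kcal/mol or less apart count as too close to call; all barriers here are electronic energies in the gas phase; for either member a barrier is the height above the reactant at its lowest located minimum.

At B3LYP/def2-SVP the calculation gives 33.5 kcal/mol for the propanoyl member and 37.3 kcal/mol for the trifluoromethyl member: the two lie 3.8 kcal/mol apart, and the propanoyl member has the lower barrier.

For the propanoyl member the barrier at B3LYP-D3(BJ)/def2-SVP is 33.7 kcal/mol, for the trifluoromethyl member it is 36.7 kcal/mol; the propanoyl member's is the lower by 3.0 kcal/mol.

With the change of level the propanoyl member's barrier moves by +0.2 kcal/mol and the trifluoromethyl member's by -0.6 kcal/mol; the gap, the trifluoromethyl member's barrier less the propanoyl member's, goes from +3.8 kcal/mol to +3.0 kcal/mol: a move of 0.8 kcal/mol.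

With 178 pairs of 132 reactions of this class counted, a barrier's move has a median size of 0.2 kcal/mol, a gap's move one of 0.2 kcal/mol, and eight of ten gaps move by no more than 0.8 kcal/mol; of the 94 pairs with a called gap at B3LYP/def2-SVP the order is the same at B3LYP-D3(BJ)/def2-SVP for 86, the other way round for none and too close to call for 8; the class's count takes in this pair too.

With a further pair of the class in view, the gap at B3LYP-D3(BJ)/def2-SVP is usually found within 0.8 kcal/mol of the gap at B3LYP/def2-SVP; a barrier's own median move, 0.2 kcal/mol, does not exceed a gap's 0.2 kcal/mol; these numbers leave aside how near either level comes to the truth.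

For this pair the gap's move is 0.8 kcal/mol: within the 0.8 kcal/mol that covers eight cases of ten; and the order stands: the lower barrier is the propanoyl member's at B3LYP/def2-SVP and at B3LYP-D3(BJ)/def2-SVP.

How often such an estimate holds was counted on some computed cases of the class; for further cases it may hold less often.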